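What can be read before any energy is brought in? The drawing comes before everything else: `CO/[C:9](=[N:6]\C)[N-:3][N+:2]#[C:4]C1OCCO1>>CO[c:9]1[n:6](C)[c:4](C2OCCO2)[n:2][n:3]1`. On the left, C4 carries a dioxolane ring and is triple-bonded to N2, which bears the positive formal charge. N3, beside it, bears the negative charge and is bonded to C9. C9 carries a methoxy group, and N6, double-bonded to C9, carries a methyl group.

The step drawn here, read from left to right, is a ring closure of an N-imidoyl nitrile imine to a 4H-1,2,4-triazole.

C4-N6 is the bond that forms, and it closes a five-membered ring of C4, N2, N3, C9 and N6. In that ring, C4-N2 drops to a double bond, C9-N6 drops to a single bond and N3-C9 rises to a double bond. The formal charges on N2 and N3 are gone in the product.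

The saddle point and the minima on both sides were optimised at B3LYP-D3(BJ)/def2-SVP. What has to be known next? How high is the barrier to this ring closure? What number does each other level give on those same geometries? And what is the energy of the product against the reactant?

Unless the sentence names something else, read every energy as electronic energy at B3LYP-D3(BJ)/def2-SVP in the gas phase and every barrier as measured from the reactant at its lowest located minimum. In the calculation, the step faces a 7.5 kcal/mol barrier in electronic energy above the reactant at its lowest located minimum at B3LYP-D3(BJ)/def2-SVP in the gas phase. Does that number stand at another level? Each further level is a single point on those geometries. With the basis set exchanged, the step faces a 6.9 kcal/mol barrier in electronic energy above the reactant at its lowest located minimum at B3LYP-D3(BJ)/def2-TZVP//B3LYP-D3(BJ)/def2-SVP in the gas phase. A second functional on the original basis set brings a 7.4 kcal/mol barrier in electronic energy above the reactant at its lowest located minimum at PBE0-D3(BJ)/def2-SVP//B3LYP-D3(BJ)/def2-SVP in the gas phase. A third functional comes with two basis sets, and the first of them yields a 7.4 kcal/mol barrier in electronic energy above the reactant at its lowest located minimum at M06-2X/6-311+G(d,p)//B3LYP-D3(BJ)/def2-SVP in the gas phase. Its other basis set yields a 7.9 kcal/mol barrier in electronic energy above the reactant at its lowest located minimum at M06-2X/def2-TZVP//B3LYP-D3(BJ)/def2-SVP in the gas phase.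

Now the far end of the path, taken in the same order. The geometry's own level assigns the step a -54.6 kcal/mol reaction energy in electronic energy between the reactant and the product, each at its lowest located minimum at B3LYP-D3(BJ)/def2-SVP in the gas phase. The exchanged basis set brings a -53.0 kcal/mol reaction energy in electronic energy between the reactant and the product, each at its lowest located minimum at B3LYP-D3(BJ)/def2-TZVP//B3LYP-D3(BJ)/def2-SVP in the gas phase. The second functional yields a -60.4 kcal/mol reaction energy in electronic energy between the reactant and the product, each at its lowest located minimum at PBE0-D3(BJ)/def2-SVP//B3LYP-D3(BJ)/def2-SVP in the gas phase. The third functional has a -60.1 kcal/mol reaction energy in electronic energy between the reactant and the product, each at its lowest located minimum at M06-2X/6-311+G(d,p)//B3LYP-D3(BJ)/def2-SVP in the gas phase. On its other basis set, the step carries a -59.1 kcal/mol reaction energy in electronic energy between the reactant and the product, each at its lowest located minimum at M06-2X/def2-TZVP//B3LYP-D3(BJ)/def2-SVP in the gas phase.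

How far does each single point stand from the barrier at the geometry's own level? For the exchanged basis set, set against B3LYP-D3(BJ)/def2-SVP, B3LYP-D3(BJ)/def2-TZVP//B3LYP-D3(BJ)/def2-SVP moves the barrier, counted from the reactant at its lowest located minimum, by 0.6 kcal/mol: the two values count as about the same; both barriers are in electronic energy in the gas phase. For the second functional, set against B3LYP-D3(BJ)/def2-SVP, PBE0-D3(BJ)/def2-SVP//B3LYP-D3(BJ)/def2-SVP moves the barrier, counted from the reactant at its lowest located minimum, by 0.1 kcal/mol: the two values count as about the same; both barriers are in electronic energy in the gas phase. For the third functional on its first basis set, set against B3LYP-D3(BJ)/def2-SVP, M06-2X/6-311+G(d,p)//B3LYP-D3(BJ)/def2-SVP moves the barrier, counted from the reactant at its lowest located minimum, by 0.1 kcal/mol: the two values count as about the same; both barriers are in electronic energy in the gas phase. On its other basis set, set against B3LYP-D3(BJ)/def2-SVP, M06-2X/def2-TZVP//B3LYP-D3(BJ)/def2-SVP moves the barrier, counted from the reactant at its lowest located minimum, by 0.4 kcal/mol: the two values count as about the same; both barriers are in electronic energy in the gas phase.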